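How does a five-membered ring open into a chain when a single hydrogen shifts from one carbon to its neighbour? Look with me at the reactant, `C[C@@H:7]1[N:1]=[CH:2][O:4][CH2:5]1`. You see a ring built of N1, C2, O4, C5 and C7. C7 carries a methyl group and H7, and it is bonded to N1 and to C5. C2 is drawn with a double bond to N1 and a single bond to O4. Now put the product beside it, `C[C:7](=[N:1][CH:2]=[O:4])[CH3:5]`. What has to change? The ring bond C5-O4 breaks. C7-H7 breaks. C5-H7 forms, so C5 is a methyl carbon in the product. Around these three, C7-N1 rises to a double bond, C2-N1 drops to a single bond, and O4-C2 rises to a double bond. Count the reacting atoms and you find six of them in a ring at the transition state.

That leaves you with questions. Where does H7 sit between its two carbons at the saddle point? How wide has the ring opened there? The calculation places 1.51 Å for C5-H7 and 1.24 Å for C7-H7 and 2.25 Å for C5-O4 at the transition state. For scale, set beside these C5-O4 measuring 1.44 Å in the reactant as the data set optimised it and C7-H7 measuring 1.09 Å.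

Lengths alone do not tell you how much of a bond remains, so we turn to bond orders; charges are IAO charges and bond orders are Wiberg bond orders in the IAO basis, at B3LYP-D3(BJ)/def2-SVP on the data set's geometries. How much of each change is done? For the ring opening, C5-O4 has made 70% of its change in bond order at the transition state. For the two bonds to hydrogen, C7-H7 has made 38% of its change in bond order, and C5-H7 has made 31% of its change in bond order. Setting the ring bond against the new bond to hydrogen, C5-O4 is further along than C5-H7 at the transition state. What does the oxygen do as it is released? The calculation gives O4 with a charge of -0.35 e in the reactant as the data set optimised it and then O4 with a charge of -0.48 e at the transition state. And where does the saddle point stand between the two sides? On average the three forming and breaking bonds have made 47% of their change in bond order on average, and the saddle point is central.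

Now you are ready to ask what this costs. A word on conventions: unless something else is named, an energy here is an electronic energy with zero-point energy at ωB97X-D3/def2-TZVP in the gas phase, and a barrier is counted from the reactant as the data set optimised it. The energies at ωB97X-D3/def2-TZVP are those of the data set of Grambow, Pattanaik and Green; the set checked that the motion of the imaginary mode fits the bonds that change and reports no path followed down from the saddle point; bond orders, charges and any energy named at B3LYP-D3(BJ)/def2-SVP are ours, on the data set's geometries. How high is the climb? The calculation gives a 62.2 kcal/mol barrier in electronic energy with zero-point energy at ωB97X-D3/def2-TZVP in the gas phase (above the reactant as the data set optimised it). How do ring and chain compare? It gives a reaction energy of -4.5 kcal/mol in electronic energy with zero-point energy at ωB97X-D3/def2-TZVP in the gas phase (between the two sides as the data set optimised them). And for closing the ring again, the calculation gives a reverse barrier of 66.8 kcal/mol in electronic energy with zero-point energy at ωB97X-D3/def2-TZVP in the gas phase (above the product as the data set optimised it).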